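Student: In this loss of carbon dioxide with ring closure, which bonds go first, and where does the top of the path lie?

Let us begin at the reactant end, with every bond as drawn. The reactant is `[H]/N=[C:8](\C[C:2](CC)=[O:4])[C:3](=O)[OH:9]`. The imine carbon C8 carries the acid group, whose carbon is C3 and whose hydroxyl oxygen O9 holds H9. On its other side C8 is joined through a methylene group to the ketone carbon C2, which bears an ethyl group and the carbonyl oxygen O4. The products are `[H]/N=[C:8]1\C[C:2]1(CC)[OH:4]` and `O=[C:3]=[O:9]`.

Reading the two sides against each other gives the list of changes. O9-H9 breaks and O4-H9 forms, so the hydrogen passes from the acid to the ketone oxygen. C3-C8 breaks, which sets carbon dioxide free. C2-C8 forms, and with the methylene carbon between them a ring of three carbons closes. C2-O4 drops to a single bond, and C3-O9 rises to a double bond. The reacting atoms C8, C3, O9, H9, O4 and C2 make up a ring of six atoms in the transition state.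

That leaves open questions. Does the hydrogen move along with the carbon skeleton, or at another part of the path? Where on the path does the transition state lie? How high is the barrier?

Two conventions come before any number. On energies, unless something else is named, an energy here is an electronic energy at B3LYP-D3(BJ)/def2-SVP in the gas phase, and a barrier is counted from the minimum at the reactant end of the path. On bonding, bond orders are Wiberg bond orders in the IAO basis.

Now walk along the path. At our opening stop, look at H9 between its two oxygens and at the two bonds on C8. The calculation gives that at 25% of the stretch of the path in which the bonds change the electronic energy at B3LYP-D3(BJ)/def2-SVP in the gas phase is 45.6 kcal/mol above the minimum at the reactant end of the path, with C2-C8 at 2.04 Å (bond order 0.13), O4-H9 at 1.16 Å (0.49), C3-C8 at 1.75 Å (0.74), O9-H9 at 1.37 Å (0.36).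

Where do the two oxygen-hydrogen bonds stand relative to each other? The calculation finds that along the path O9-H9 and O4-H9 change together. And how does the hydrogen compare with the carbon skeleton? On the side of the departing carbon dioxide, along the path C3-C8 lags behind O9-H9. On the side of the closing ring, along the path O4-H9 changes before C2-C8.

Next, where is the top? According to the calculation, the transition state lies at 55% of the stretch of the path in which the bonds change. The climb to it comes out as a barrier of 60.6 kcal/mol in electronic energy above the minimum at the reactant end of the path at B3LYP-D3(BJ)/def2-SVP in the gas phase. With the second method on the same geometry the calculation gives a barrier of 64.1 kcal/mol in electronic energy above the minimum at the reactant end of the path at ωB97M-V/def2-TZVP//B3LYP-D3(BJ)/def2-SVP in the gas phase.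

Is there any pause along the way? The calculation finds that the path runs in one stage.

Beyond the top, look once again at C8, at the bond to the leaving carbon dioxide and at the bond of the new ring. There the calculation gives that at 73% of the stretch of the path in which the bonds change the electronic energy at B3LYP-D3(BJ)/def2-SVP in the gas phase is 56.4 kcal/mol above the minimum at the reactant end of the path, with C2-C8 at 1.74 Å (bond order 0.66), O4-H9 at 0.98 Å (0.77), C3-C8 at 2.12 Å (0.21), O9-H9 at 1.76 Å (0.08).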